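A: Begin with what the forecaster could see. It had the two drawn structures, `[CH3:8][O:4][C@H:5]1O[N:3]1C` and `CN(C)OC=O`, the list of bonds that change, and the method to be used. It had no energy, no length and no bond order from the calculation.

B: And what do the structures themselves say?

A: The reactant is a three-membered ring made of N3, an oxygen and C5. C5 carries a methoxy group through O4, and C8 is the methyl carbon on O4. In the product the ring is open, and N3 bears two methyl groups. C8-N3 forms, C8-O4 breaks, C5-N3 breaks, and C5-O4 rises to a double bond. The labelled reaction is `C[N:3]1O[C@@H:5]1[O:4][CH3:8]>>C[N:3](O[CH:5]=[O:4])[CH3:8]`.

B: So a methyl group moves from O4 to N3. Which atoms take part at the saddle point?

A: The reacting atoms N3, C5, O4 and C8 form a ring of four atoms there.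

B: How did the forecaster get from that to a barrier?

A: The forecaster reasoned that a saturated methyl carbon shifting between two heteroatoms has no easy orbital route. It expected such a shift to be costly in itself. The forecaster thought that opening the small ring and making the carbonyl group would take something off the cost. It still expected the partial breaking of two single bonds to weigh heaviest.

B: And the geometry?

A: The forecaster pictured both breaking bonds as stretched but not yet severed, since the new bond would have to compensate. It expected the ring opening to start things, and it expected the methyl transfer to trail slightly. C5-N3 should therefore be the more stretched of the two breaking bonds, and C8-O4 should be somewhat less so.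

B: Where did it put the saddle point on the path?

A: The forecaster assumed both processes would be roughly midway. It guessed a central transition state.

B: Then the calculation. Take the methyl carbon's old bond to begin with.

A: The optimised reactant has C8-O4 at 1.42 Å at the reactant end of the path, and the saddle point has C8-O4 at 2.14 Å at the transition state. The forecast of 1.95 Å for C8-O4 came out 0.19 Å too short.

B: Now the ring bond.

A: The path starts with C5-N3 at 1.42 Å at the reactant end of the path and reaches the top with C5-N3 at 1.43 Å at the transition state. On that length, the forecast of 2.05 Å for C5-N3 came out 0.62 Å too long.

B: How far has each bond come in terms of bond order?

A: A convention is needed here: charges are IAO charges and bond orders are Wiberg bond orders in the IAO basis, at B3LYP-D3(BJ)/def2-SVP. By that count C8-O4 has made 58% of its change in bond order at the transition state, and C8-N3 has made 41% of its change in bond order. For the ring bond, C5-N3 has made 7% of its change in bond order. The guess that the ring opening would lead and the methyl transfer would trail does not hold.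

B: And the three as a group?

A: The calculation finds that on average the three forming and breaking bonds stand at 36% of their change in bond order. As to where the saddle point lies, the blind forecast that the transition state would be central does not hold: the saddle point is early.

B: What remains is the height.

A: For the energies, what follows is electronic energy at ωB97M-V/def2-TZVP on geometries from B3LYP-D3(BJ)/def2-SVP in the gas phase wherever nothing else is named, with each barrier counted from the minimum at the reactant end of the path. The climb from the ring compound is a barrier in electronic energy above the minimum at the reactant end of the path at ωB97M-V/def2-TZVP//B3LYP-D3(BJ)/def2-SVP in the gas phase that comes to 69.5 kcal/mol. The blind forecast of 52.0 kcal/mol for the barrier in electronic energy above the minimum at the reactant end of the path at ωB97M-V/def2-TZVP//B3LYP-D3(BJ)/def2-SVP in the gas phase came out 17.5 kcal/mol too low.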